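I start with what is drawn. The reactant is `C[C:8](C)=[C:9](N)/[N:2]=[CH:4]\N`. C8 carries two methyl groups and is double-bonded to C9. C9 carries an amino group and is joined to N2. N2 is double-bonded to C4, and C4 carries a hydrogen and a second amino group. So the four labelled atoms make one chain, C8, C9, N2, C4, with a double bond at each end.

Now the product, `C[C:8]1(C)[N:2]2[C:9]1(N)[CH:4]2N`. I go through the bonds one by one. C9-C4 forms. C8-N2 forms. C9-C8 drops to a single bond. C4-N2 drops to a single bond. The link between C9 and N2 stays in place. In the product that link is shared by two three-membered rings, one made of C8, N2 and C9, one made of N2, C9 and C4. I commit to that reading. At the saddle point the reacting atoms form a ring of four atoms.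

The saddle point and the minima on both sides were optimised at B3LYP-D3(BJ)/def2-SVP. Every other level is a single point on those geometries. I fix the convention: barriers are counted from the minimum at the reactant end of the path; unless something else is named they are given in electronic energy, in the gas phase, at B3LYP-D3(BJ)/def2-SVP.

How high is the barrier at the geometry's own level? What do the other levels make of the same saddle point? I take them by name, one after another.

For the closure the geometry's own level yields a barrier of 77.7 kcal/mol in electronic energy above the minimum at the reactant end of the path at B3LYP-D3(BJ)/def2-SVP in the gas phase. With the dispersion term left out I get a barrier of 78.1 kcal/mol in electronic energy above the minimum at the reactant end of the path at B3LYP/def2-SVP//B3LYP-D3(BJ)/def2-SVP in the gas phase. Next on my list stands a barrier of 74.1 kcal/mol in electronic energy above the minimum at the reactant end of the path at M06-2X/def2-TZVP//B3LYP-D3(BJ)/def2-SVP in the gas phase. Then comes a barrier of 73.7 kcal/mol in electronic energy above the minimum at the reactant end of the path at ωB97M-V/def2-TZVP//B3LYP-D3(BJ)/def2-SVP in the gas phase.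

Now the reaction energies, in the same order. The calculation finds a reaction energy of 43.7 kcal/mol in electronic energy between the minima at the two ends of the path at B3LYP-D3(BJ)/def2-SVP in the gas phase. Beside it I write a reaction energy of 43.4 kcal/mol in electronic energy between the minima at the two ends of the path at B3LYP/def2-SVP//B3LYP-D3(BJ)/def2-SVP in the gas phase. The third entry is a reaction energy of 33.4 kcal/mol in electronic energy between the minima at the two ends of the path at M06-2X/def2-TZVP//B3LYP-D3(BJ)/def2-SVP in the gas phase. The fourth is a reaction energy of 34.6 kcal/mol in electronic energy between the minima at the two ends of the path at ωB97M-V/def2-TZVP//B3LYP-D3(BJ)/def2-SVP in the gas phase.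

Only now the shifts against the geometry's own level. As for the dispersion term, at B3LYP-D3(BJ)/def2-SVP, in electronic energy, the D3(BJ) dispersion term moves the barrier, counted from the minimum at the reactant end of the path, by 0.4 kcal/mol, which counts as about the same. Set against B3LYP-D3(BJ)/def2-SVP, M06-2X/def2-TZVP//B3LYP-D3(BJ)/def2-SVP lowers the barrier, counted from the minimum at the reactant end of the path, by 3.7 kcal/mol, both in electronic energy in the gas phase. Set against B3LYP-D3(BJ)/def2-SVP, ωB97M-V/def2-TZVP//B3LYP-D3(BJ)/def2-SVP lowers the barrier, counted from the minimum at the reactant end of the path, by 4.1 kcal/mol, both in electronic energy in the gas phase.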